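In `COC(OC)[C:9](=[CH2:4])[CH2:1][S:7][C:3]#[N:6]>>COC(OC)[C:9]([CH2:4][N:6]=[C:3]=[S:7])=[CH2:1]`, N6-C4 is the bond to be made and S7-C1 the bond to be broken.

As drawn, from left to right, this step is a [3,3]-sigmatropic rearrangement of an allylic cyanate or thiocyanate to an isocyanate or isothiocyanate.

The reactant is an open-chain allylic thiocyanate. Its methylene carbon C1 is bonded to S7, and S7 is bonded to C3, the carbon of a cyano group whose nitrogen is N6. On its other side C1 is joined to C9, and C9 carries a double bond to C4, a terminal methylene carbon. C9 also bears a dimethoxymethyl group, a single carbon with one hydrogen and two methoxy groups. The product is the isomeric allylic isothiocyanate. In it, the methylene carbon C4 is bonded to N6, N6 links C4 to C3, and S7 is a terminal atom bonded to C3 alone. In the carbon chain, C1-C9 rises to a double bond and C9-C4 drops to a single bond, and C1 is the terminal methylene carbon of the product's alkene. In the other unit, C3-S7 rises to a double bond, while N6-C3, triple in the reactant, is double in the product. At the transition state the reacting atoms C9, C1, S7, C3, N6 and C4 form a ring of six atoms.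

A reaction energy is the difference between the reactant and the product, each at its lowest located minimum; electronic energies in the gas phase are used throughout; one set of geometries, optimised at B3LYP-D3(BJ)/def2-SVP, serves both levels. At B3LYP-D3(BJ)/def2-SVP this step's reaction energy is -11.8 kcal/mol; at ωB97M-V/def2-TZVP it is -3.6 kcal/mol; the shift is +8.2 kcal/mol. Over 378 counted steps of this class, the median shift is +5.6 kcal/mol and eight of ten fall between +2.3 kcal/mol and +8.8 kcal/mol; this step is among those counted and lies inside that span. Given a further step of the class, add 5.6 kcal/mol to its reaction energy at B3LYP-D3(BJ)/def2-SVP to estimate the one at ωB97M-V/def2-TZVP, give or take 3.3 kcal/mol, that span's farthest reach from its median; that margin is on the change of level alone. Worked on this step, -11.8 kcal/mol plus 5.6 kcal/mol makes -6.2 kcal/mol, where ωB97M-V/def2-TZVP gives -3.6 kcal/mol; 2.6 kcal/mol apart, inside the margin.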